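Note to self: read the drawing before anything else. Start at the reacting atoms of the alkyne `CC(C)(C(F)(F)F)[C:2]#[CH:3]`. C3 is the terminal carbon and carries one hydrogen. C2 is the internal alkyne carbon; its substituent is a carbon bearing two methyl groups and a trifluoromethyl group, with no hydrogen on that carbon. The partner is boron trichloride, `Cl[B:1](Cl)[Cl:9]`: B1 carries three chlorines, one of them labelled Cl9. The product is `CC(C)(C(F)(F)F)/[C:2](=[CH:3]/[Cl:9])[B:1](Cl)Cl`. The step drawn here, read from left to right, is a haloboration of an alkyne, boron and the halogen adding to one side over four centres. B1 and Cl9 are the two atoms that add across the alkyne. C2-B1 forms, and C3-Cl9 forms in the same step. B1-Cl9 breaks: Cl9 passes from B1 to C3. C2-C3 drops to a double bond. In the product, C2 carries B1 and the carbon substituent, and C3 carries Cl9 and its hydrogen. B1 is bonded to C2 and two chlorines. Across the double bond as drawn, B1 and Cl9 stand on the same side, and the hydrogen on C3 stands on the side of the carbon substituent. The geometries are those optimised in the gas phase, and a solvent model enters by single-point energies on them; every barrier here is an electronic energy at B3LYP-D3(BJ)/def2-SVP; barriers are heights above the separated molecules. For this step the calculation gives a barrier of 13.1 kcal/mol in the gas phase and of 11.9 kcal/mol in a conductor-like polarizable continuum model of toluene; that makes a shift of -1.2 kcal/mol. With 87 steps of this class counted, the median of the shifts is -1.9 kcal/mol, and -3.0 kcal/mol to -0.9 kcal/mol is the span of eight in ten; this step, itself counted, lies within that span. For a further step that belongs to this class, take 1.9 kcal/mol off the value in the gas phase, and the result estimates that step's barrier in the conductor-like model of toluene; the margin that goes with the estimate is 1.1 kcal/mol (so far does the span reach from its median); no error of a continuum model is in that margin, only the spread of the shift; with 1.1 kcal/mol of margin on 1.9 kcal/mol, eight cases of ten share the sign of the shift, while its size runs from -3.0 kcal/mol to -0.9 kcal/mol: which way is settled, how far is not. For the step at hand, 13.1 kcal/mol less 1.9 kcal/mol gives 11.2 kcal/mol; the calculation in the conductor-like model of toluene gives 11.9 kcal/mol; the two lie 0.7 kcal/mol apart, inside the margin; with nothing taken off the gap would be 1.2 kcal/mol.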